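I start from the drawing: `C(C[CH:9]=[CH2:5])C/[CH:1]=[CH:6]/[C:8](C1CC1)=[CH2:2]>>C1C[C@@H:9]2[CH2:5][CH2:2][C:8](C3CC3)=[CH:6][C@H:1]2C1`.

Two bonds have to be made: C1-C9 and C2-C5. No bond is cut outright. C1-C6 drops to a single bond. C8-C2 drops to a single bond. C9-C5 drops to a single bond. C6-C8 rises to a double bond. As drawn, from left to right, this step is an intramolecular Diels-Alder reaction.

Now I read the reactant atom by atom. C9 and C5 are the terminal alkene, with C5 as a methylene end. C2 is a methylene end too, on C8. C8 also carries the cyclopropyl ring. C1 and C6 share a double bond, and C6-C8 links that double bond to the one on C2. Three methylene groups run from C9 to C1. So C1-C9 ties the two ends of that chain to each other, and C2-C5 joins the two methylene ends. The product as drawn has a six-membered ring fused to a five-membered ring, and the cyclopropyl ring stays. The one double bond left lies between C6 and C8. C1 and C9 each end up with one hydrogen and three carbons.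

I commit to following the path now, and I fix my measures. For the bonds, bond orders are Wiberg bond orders in the IAO basis and charges are IAO charges. For the energies, unless something else is named, barriers are counted from the minimum at the reactant end of the path and given in electronic energy, in the gas phase, at B3LYP-D3(BJ)/def2-SVP.

I look at C1-C9 and C2-C5, the two contacts that matter. 27% into the stretch of the path in which the bonds change, the electronic energy at B3LYP-D3(BJ)/def2-SVP in the gas phase stands at 16.5 kcal/mol above the minimum at the reactant end of the path; C1-C9 is 2.43 Å long (bond order 0.14), C2-C5 is 2.47 Å long (0.16).

Where does the transition state lie? The transition state is reached at 45% of the stretch of the path in which the bonds change. How high is that point? The climb to it is a barrier of 20.3 kcal/mol at B3LYP-D3(BJ)/def2-SVP in the gas phase, in electronic energy, above the minimum at the reactant end of the path, and beside it stands a barrier of 25.4 kcal/mol at ωB97M-V/def2-TZVP//B3LYP-D3(BJ)/def2-SVP in the gas phase, in electronic energy, above the minimum at the reactant end of the path.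

How far have the two forming bonds come there? Early or late is judged here by the bond orders: on average the two forming bonds have come 36% of their way at the transition state (early under 40%, late over 60%), which makes it early; the place on the way, in per cent of the stretch, is a second measure. Which of C2-C5 and C1-C9 has come further? At the transition state, C2-C5 and C1-C9 are about equally far along. Do those two bonds change together or one after the other? Along the path C2-C5 and C1-C9 change together.

I note the profile next. The path runs in one stage.

I take C1-C9 and C2-C5 once more. 49% into the stretch of the path in which the bonds change, the electronic energy at B3LYP-D3(BJ)/def2-SVP in the gas phase stands at 20.0 kcal/mol above the minimum at the reactant end of the path; C1-C9 is 2.20 Å long (bond order 0.39), C2-C5 is 2.21 Å long (0.45). The path goes on beyond the point at 49% of that stretch: the energy there is still 56.6 kcal/mol above the minimum at the product end of the path. The whole step carries a reaction energy of -36.6 kcal/mol at B3LYP-D3(BJ)/def2-SVP in the gas phase, in electronic energy, between the minima at the two ends of the path.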